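Before anything is claimed, look at what the drawing itself allows. `C[N-:6][N+:9]#[C:2]C(F)(F)F` carries a methyl group on N6, which bears a formal negative charge, and N6 is bonded to N9, which bears a formal positive charge. N9 is joined by a triple bond to C2, and C2 holds the trifluoromethyl group. The other partner, `[CH2:8]=[C:7](C)C=O`, is an alkene with a methylene end at C8; its other end, C7, holds a methyl group and a formyl group. Those are the groups on or next to the reacting atoms, and the drawing alone puts no number on any of them. The labelled reaction is `C[N-:6][N+:9]#[C:2]C(F)(F)F.C[C:7](C=O)=[CH2:8]>>C[N:6]1[N:9]=[C:2](C(F)(F)F)[C@@:7](C)(C=O)[CH2:8]1`.

The step drawn here, read from left to right, is a 1,3-dipolar cycloaddition of a nitrile imine to an alkene.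

What does the drawing demand? Two bonds form: C2-C7 and N6-C8. C7-C8 drops to a single bond. C2-N9 is drawn triple on the left of the arrow and double on the right. N6-N9 is drawn single on both sides. The drawn product holds a five-membered ring of N6, N9, C2, C7 and C8, and C7 there keeps its methyl and formyl groups beside its ring bonds to C2 and C8.

A sceptic stops here and lists what still has to be known. Where on the path does the transition state lie? How high is it? Do the bonds change together or one after the other? Each of these has to come from the calculation, and a number means something only with its terms stated.

For the counting, energies are given in electronic energy at B3LYP-D3(BJ)/def2-SVP in the gas phase, unless something else is named, and a barrier is counted from the complex of the two partners. Where bonds are graded, the bond orders are of Wiberg's kind, in the IAO basis.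

The things to look at are the two distances between the partners, C2-C7 and N6-C8, with the energy beside them. In the calculation, 25% into the stretch of the path in which the bonds change, the electronic energy at B3LYP-D3(BJ)/def2-SVP in the gas phase stands at 6.4 kcal/mol above the complex of the two partners; C2-C7 is 2.53 Å long (bond order 0.12), N6-C8 is 2.41 Å long (0.17).

Now the first question: where does the transition state lie? The transition state comes at 34% of the stretch of the path in which the bonds change. At that structure the reacting atoms form a ring of five atoms, and the formyl group is s-cis to the reacting C7-C8 double bond. How far have the bond changes come there? Judged by how far the bond changes have come, the transition state is early.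

How high is that saddle point? The climb comes out as a barrier of 7.0 kcal/mol in electronic energy above the complex of the two partners at B3LYP-D3(BJ)/def2-SVP in the gas phase. Beside it stands a barrier of 10.3 kcal/mol in electronic energy above the complex of the two partners at ωB97M-V/def2-TZVP//B3LYP-D3(BJ)/def2-SVP in the gas phase.

That leaves the question of sequence. Do the bonds change together or one after the other? Along the path the bonds change in one stage. For the two new bonds, taken one at a time, C2-C7 reaches half of its change at 59% of the stretch of the path in which the bonds change, and N6-C8 reaches half of its change at 52% of that stretch.

Where do the same two distances stand on the other side of the transition state, and what are their bond orders there? On the computed path, 98% into the stretch of the path in which the bonds change, the electronic energy at B3LYP-D3(BJ)/def2-SVP in the gas phase stands at 43.4 kcal/mol below the complex of the two partners; C2-C7 is 1.70 Å long (bond order 0.87), N6-C8 is 1.53 Å long (0.94).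

The point at 98% of that stretch is not the path's end: its energy stands 15.9 kcal/mol above the minimum at the product end of the path. For the whole step the calculation gives a -59.3 kcal/mol reaction energy in electronic energy between the minima at the two ends of the path at B3LYP-D3(BJ)/def2-SVP in the gas phase.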